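How far does the barrier of the step `CC[C:4]#[N+:7][N-:5]C.CO[C:3](C)=[CH2:6]>>CC[C:4]1=[N:7][N:5](C)[C@:3](C)(OC)[CH2:6]1` differ from level to level on one set of optimised structures?

C4-C6 and N5-C3 are the two bonds to be made. Each joins an end of the chain C4, N7, N5 in `CC[C:4]#[N+:7][N-:5]C` to an end of the double bond C6-C3 in `[CH2:6]=[C:3](C)OC`. C6-C3 drops to a single bond, and C4-N7 goes from triple to double as drawn. The formal charges on N7 and N5 are gone in the drawn product `CCC1=NN(C)[C@](C)(OC)C1`, which holds a five-membered ring. The step drawn here, read from left to right, is a 1,3-dipolar cycloaddition of a nitrile imine to an alkene. At the saddle point the reacting atoms form a ring of five atoms. That saddle point and the minima on both sides were optimised at B3LYP-D3(BJ)/def2-SVP, and every other level is a single point on those structures.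

Three questions remain open. What does each other level do to the barrier? How high is the barrier at each level? What energy separates the two sides of the step? What follows is electronic energy at B3LYP-D3(BJ)/def2-SVP in the gas phase, with each barrier counted from the separated molecules, wherever nothing else is named.

The levels are taken here one name after another, each name with its basis sets in turn. Start with the smaller basis set of the name that opens the series: in electronic energy in the gas phase, the change from B3LYP-D3(BJ)/def2-SVP to M06-2X/6-31G(d)//B3LYP-D3(BJ)/def2-SVP raises the barrier, counted from the separated molecules, by 2.1 kcal/mol. The same name with its other basis set comes next: in electronic energy in the gas phase, the change from B3LYP-D3(BJ)/def2-SVP to M06-2X/6-311+G(d,p)//B3LYP-D3(BJ)/def2-SVP raises the barrier, counted from the separated molecules, by 3.8 kcal/mol. A new name stands third: in electronic energy in the gas phase, the change from B3LYP-D3(BJ)/def2-SVP to PBE0-D3(BJ)/def2-TZVP//B3LYP-D3(BJ)/def2-SVP raises the barrier, counted from the separated molecules, by 2.9 kcal/mol. The last name also comes with two basis sets, and the calculation starts there with this step: in electronic energy in the gas phase, the change from B3LYP-D3(BJ)/def2-SVP to ωB97X-D/def2-SVP//B3LYP-D3(BJ)/def2-SVP raises the barrier, counted from the separated molecules, by 2.8 kcal/mol. Its other basis set closes the series: in electronic energy in the gas phase, the change from B3LYP-D3(BJ)/def2-SVP to ωB97X-D/def2-TZVP//B3LYP-D3(BJ)/def2-SVP raises the barrier, counted from the separated molecules, by 6.1 kcal/mol.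

Now for the barriers themselves, in the same order. The level of the optimisation, as the point of departure, has a barrier that comes to 4.7 kcal/mol above the separated molecules, in electronic energy at B3LYP-D3(BJ)/def2-SVP in the gas phase. The opening level of the series yields a barrier that comes to 6.8 kcal/mol above the separated molecules, in electronic energy at M06-2X/6-31G(d)//B3LYP-D3(BJ)/def2-SVP in the gas phase. Its partner under the same name gives a barrier that comes to 8.5 kcal/mol above the separated molecules, in electronic energy at M06-2X/6-311+G(d,p)//B3LYP-D3(BJ)/def2-SVP in the gas phase. The third name carries a barrier that comes to 7.6 kcal/mol above the separated molecules, in electronic energy at PBE0-D3(BJ)/def2-TZVP//B3LYP-D3(BJ)/def2-SVP in the gas phase. The last name brings a barrier that comes to 7.5 kcal/mol above the separated molecules, in electronic energy at ωB97X-D/def2-SVP//B3LYP-D3(BJ)/def2-SVP in the gas phase. With its other basis set, the saddle point stands at a barrier that comes to 10.8 kcal/mol above the separated molecules, in electronic energy at ωB97X-D/def2-TZVP//B3LYP-D3(BJ)/def2-SVP in the gas phase.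

The two sides of the step remain, the separate reactants on the left and the ring on the right. The level of the optimisation has a reaction energy that comes to -64.5 kcal/mol between the separate, relaxed molecules of the two sides, in electronic energy at B3LYP-D3(BJ)/def2-SVP in the gas phase. The series opens with a reaction energy that comes to -73.6 kcal/mol between the separate, relaxed molecules of the two sides, in electronic energy at M06-2X/6-31G(d)//B3LYP-D3(BJ)/def2-SVP in the gas phase. Under the same name comes a reaction energy that comes to -69.5 kcal/mol between the separate, relaxed molecules of the two sides, in electronic energy at M06-2X/6-311+G(d,p)//B3LYP-D3(BJ)/def2-SVP in the gas phase. The third name carries a reaction energy that comes to -66.8 kcal/mol between the separate, relaxed molecules of the two sides, in electronic energy at PBE0-D3(BJ)/def2-TZVP//B3LYP-D3(BJ)/def2-SVP in the gas phase. The last name brings a reaction energy that comes to -73.8 kcal/mol between the separate, relaxed molecules of the two sides, in electronic energy at ωB97X-D/def2-SVP//B3LYP-D3(BJ)/def2-SVP in the gas phase. Its other basis set closes the series with a reaction energy that comes to -66.1 kcal/mol between the separate, relaxed molecules of the two sides, in electronic energy at ωB97X-D/def2-TZVP//B3LYP-D3(BJ)/def2-SVP in the gas phase.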